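The problem as it is set: take the rearrangement `C=[C:8]=[C:4](N)[C@@H:6]1C[C@H:2]1C>>C=[C:8]1[C:4](N)=[CH:6]C[C@H:2]1C`, in which one molecule gives one molecule. How high is the barrier, and where does the transition state stand between reactant and product? On the convention: barriers are counted from the reactant as the data set optimised it on its own; unless something else is named they are given in electronic energy, in the gas phase, at B3LYP-D3/TZVP. The energies are the RGD1 data set's own, at B3LYP-D3/TZVP; the set assigned the saddle point to this reaction with a trained classifier and reports no path followed from it at a DFT level; bond orders and charges are ours, at B3LYP-D3(BJ)/def2-SVP on the data set's geometries. The data set lists this step in the opposite direction: the side told here as the reactant is the one that it lists as the product, and the barrier told here is counted from the data set's own energies of the saddle point and of that side.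

Which bonds change? In the reactant, C6 and C2 are two of the three atoms of a cyclopropane ring, and C2 bears a methyl group. C6 is attached to C4, which bears the amino group and is doubly bonded to C8, the middle carbon of an allene. In the product, C2 is bonded to C8 and C6 is not bonded to C2. So C2-C6 breaks and C2-C8 forms. In the drawn structures C4-C8 drops to a single bond, and C4-C6 rises to a double bond. The three-membered ring is gone and a five-membered ring with a methylene group on C8 stands in its place.

What kind of transition state is this? The reacting atoms C2, C6, C4 and C8 form a ring of four atoms. The carbon C2 changes its partner from one side of the three-carbon unit to the other.

What would one expect from the structures alone? The forecaster reasoned that breaking the ring bond should be the costly part. It reasoned that the stretching bond would leave radical character on both carbons. The forecaster thought that the end next to the allene would be stabilised as an allyl-type centre and, probably mistakenly, further by the amino group, which sits on the middle carbon of that allyl unit, where it can do little for a radical. The forecaster argued that the methyl group would ease the stretching at the other end. It also expected the opening of the small ring and the gain of a conjugated diene to help. The forecaster concluded that the old bond should be stretched a good deal while the new contact should still be long. With so many groups taken to be helping, the barrier was expected to lie below that of a plain alkenylcyclopropane.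

How long are the two changing bonds at the saddle point? The calculation gives C2-C6 at 2.14 Å and C2-C8 at 2.51 Å at the transition state. On the breaking bond: the forecast of 2.20 Å for C2-C6 came out 0.06 Å too long, which counts as a hit. On the forming bond: the forecast of 2.30 Å for C2-C8 came out 0.21 Å too short.

How much bonding is there between these atoms? A word on terms: by bond order is meant the Wiberg bond order in the IAO basis, by charge the IAO charge, at B3LYP-D3(BJ)/def2-SVP on the data set's geometries. The calculation gives a C2-C6 bond order of 0.49 at the transition state and a C2-C8 bond order of 0.29. The two bonds of the three-carbon unit show a C4-C8 bond order of 1.49 and a C4-C6 bond order of 1.27. On the average over the forming and breaking pair: the two forming and breaking bonds have made 39% of their change in bond order on average. On the place of the transition state: the saddle point is early.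

How high is the barrier? The calculation gives a 48.7 kcal/mol barrier in electronic energy at B3LYP-D3/TZVP in the gas phase (above the reactant as the data set optimised it on its own). On the height: the blind forecast of 38.0 kcal/mol for the barrier in electronic energy at B3LYP-D3/TZVP in the gas phase (above the reactant as the data set optimised it on its own) came out 10.7 kcal/mol too low.

How do the two sides compare in energy? The calculation gives a reaction energy of -40.0 kcal/mol in electronic energy at B3LYP-D3/TZVP in the gas phase (between the molecules of the two sides, each as the data set optimised it on its own). For the way back the calculation gives a reverse barrier in electronic energy at B3LYP-D3/TZVP in the gas phase (above the product as the data set optimised it on its own) that comes to 88.7 kcal/mol.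

In short: a barrier of 48.7 kcal/mol in electronic energy at B3LYP-D3/TZVP in the gas phase (above the reactant as the data set optimised it on its own); an early transition state.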